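The step as drawn is `C[CH:4](N)[C:7](C)(N)[CH2:2][OH:5]>>C[CH:4](N)[CH2:2][C:7](C)(N)[OH:5]`. Sorted by what happens to the bonds, this step stands with steps that start from one molecule, from two public data sets, recomputed at one level, in which likewise a carbon-carbon bond forms, a carbon-oxygen bond forms, a carbon-carbon bond breaks and a carbon-oxygen bond breaks. Membership goes by the changing bonds and by which of them share an atom, not by what else the molecule bears; the largest member has 10 non-hydrogen atoms.

Start with the bonds: C4-C2 has to form, C7-O5 has to form, C7-C4 has to break and C2-O5 has to break. The starting molecule is an open chain with one hydroxyl group and two amino groups. C7 carries no hydrogen: its four bonds go to a methyl group, an amino group, C4 and C2. C4, its neighbour, bears a methyl group, an amino group and one hydrogen. The starting molecule is a primary alcohol: C2 is a methylene carbon between C7 and the hydroxyl oxygen O5. The four reacting atoms are C4, C2, O5 and C7, and at the saddle point they form a ring of four atoms, in that order round the ring. The product is an open chain as well, an isomer of the starting molecule. Its new bonds put the methylene carbon C2 between C4 and C7, and O5 on C7. C7 now bears a methyl group, an amino group and a hydroxyl group, with nitrogen and oxygen on one carbon, and C4 bears C2 in the place of C7.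

Measured from the minimum at the reactant end of the path, the two barriers share one level, B3LYP-D3(BJ)/def2-SVP in the gas phase, which also gave geometries and harmonic frequencies; in this class one molecule passes through the saddle point. The energy that vibrations keep at absolute zero, the zero-point energy, differs between starting point and saddle point: that difference is added to the electronic barrier. The electronic barrier of this step, 92.5 kcal/mol, becomes 87.1 kcal/mol with zero-point energy: the correction amounts to -5.4 kcal/mol. 92 of this class's steps give a median correction of -4.3 kcal/mol; their middle four fifths span -5.2 kcal/mol to -3.1 kcal/mol; the step told here lies under that range. With 4.3 kcal/mol taken off, the electronic barrier met the barrier with zero-point energy within 1.2 kcal/mol in at least four of five counted steps; the same serves for a further step of the class. On this step the rule predicts 88.2 kcal/mol, the calculation finds 87.1 kcal/mol, 1.1 kcal/mol away, inside the margin; the margin is the greater distance from the median to an end of the range, so a step past the end nearer the median may still fall inside it.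

How often such an estimate holds was counted on some computed cases of the class; for further cases it may hold less often.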